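The task is to follow the step `C/[N+:5]([CH2-:3])=[CH:1]\C#N.C/[CH:4]=[N:6]/C>>C[N:5]1[CH2:3][C@H:4](C)[N:6](C)[C@@H:1]1C#N` along its path from the reactant end to the product end, and to state where its transition state lies and how high its barrier is.

The structures come first. In `[CH2-:3]/[N+:5](C)=[CH:1]/C#N` the nitrogen N5 carries a methyl group and a formal positive charge. N5 is bonded to the methylene end C3, which carries the formal negative charge, and by a double bond to C1, which carries a hydrogen and the cyano group. In `C/[CH:4]=[N:6]/C` a double bond joins C4 and N6, and each of these two atoms carries a methyl group; C4 also carries a hydrogen. The step drawn here, read from left to right, is a 1,3-dipolar cycloaddition of an azomethine ylide to an imine.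

The drawn product is `C[C@H:4]1[CH2:3][N:5](C)[C@@H:1](C#N)[N:6]1C`, a ring of five atoms. Two bonds form, C1-N6 and C3-C4. N6-C4 and C1-N5 each drop to a single bond. The methylene end C3 becomes a ring carbon bonded to C4 and N5. The cyano group stays on C1, and the methyl groups stay on C4, N5 and N6. Both C1 and C4 appear as stereocentres in the drawn product.

Two conventions are needed for the path. For the energies, unless something else is named, barriers are counted from the complex of the two partners and given in electronic energy, in the gas phase, at B3LYP-D3(BJ)/def2-SVP. For the bonds, by bond order is meant the Wiberg bond order in the IAO basis. The path runs in one stage.

The atoms to look at are C1 and N6, and C3 and C4: once 25% of the stretch of the path in which the bonds change lies behind, the electronic energy at B3LYP-D3(BJ)/def2-SVP in the gas phase has come to 12.3 kcal/mol above the complex of the two partners; C1-N6 measures 2.57 Å (bond order 0.11), C3-C4 measures 2.42 Å (0.17). Where does the transition state lie on this stretch? 43% of the stretch of the path in which the bonds change lies before the transition state. How high does it stand? The calculation finds a barrier of 15.2 kcal/mol at B3LYP-D3(BJ)/def2-SVP in the gas phase, in electronic energy, above the complex of the two partners. Beside it stands a barrier of 15.6 kcal/mol at ωB97M-V/def2-TZVP//B3LYP-D3(BJ)/def2-SVP in the gas phase, in electronic energy, above the complex of the two partners. Is this transition state early or late? At the transition state the two forming bonds stand, on average, at 35% of their change in bond order; under 40% counts as early and over 60% as late, so it is early; the per cent of the stretch measures something else, the place on the way. The transition state has the endo shape. What do C1-N6 and C3-C4 measure at the transition state? Once 43% of the stretch of the path in which the bonds change lies behind, the electronic energy at B3LYP-D3(BJ)/def2-SVP in the gas phase has come to 15.2 kcal/mol above the complex of the two partners; C1-N6 measures 2.39 Å (bond order 0.25), C3-C4 measures 2.12 Å (0.42).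

Then look again at C1 and N6, and at C3 and C4: once 98% of that stretch lies behind, the energy has come to -18.2 kcal/mol; C1-N6 measures 1.68 Å (bond order 0.86), C3-C4 measures 1.55 Å (0.97). At 98% of that stretch the path is not yet at its end: the energy there lies 13.7 kcal/mol above the minimum at the product end of the path. For the whole step the calculation gives a reaction energy of -31.9 kcal/mol at B3LYP-D3(BJ)/def2-SVP in the gas phase, in electronic energy, between the minima at the two ends of the path. B3LYP-D3(BJ)/def2-SVP puts this step's reaction energy too high: on the same geometries ωB97M-V/def2-TZVP gives -42.7 kcal/mol.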